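As drawn in `[H]/N=[CH:6]\[C:4](=[C:7](/O)C(=O)O)[NH2:2]>>[H]/N=[CH:6]\[C:7](O)(C(=O)O)[C-:4]=[NH2+:2]`, an amino group, N2, sits on C4, a hydroxyl group and a carboxylic acid group sit on C7, and the imine carbon C6, which bears one hydrogen and a double bond to a nitrogen, is attached to C4. The steps of one class all share one pattern of changing bonds between the same elements; in this step a carbon-carbon bond forms, a carbon-carbon bond breaks, a carbon-nitrogen single bond becomes a double bond and a carbon-carbon double bond becomes a single bond; the members are steps that start from one molecule, taken from a public data set and computed anew. For the class it counts which bonds change and which of them share an atom, nothing else in the molecule; no member has more than 10 non-hydrogen atoms. The reactant is a single open-chain molecule, drawn without formal charges, in which a carbon-carbon double bond joins C4 to C7. C4 bears no hydrogen; its neighbours are N2, C6 and C7. C6 is the atom that changes partner: C7-C6 forms and C4-C6 breaks in the same step. C4-N2 rises to a double bond, and C7-C4 drops to a single bond. At the saddle point C4, C6 and C7 form a three-membered ring, and N2 lies outside it. In the product, C7 bears C6 beside its hydroxyl and carboxylic acid groups and has four single bonds. C4 has two neighbours, C7 and N2, and is drawn with a formal negative charge, while N2, with its two hydrogens, is drawn with a formal positive charge. Both barriers count from the minimum at the reactant end of the path, at B3LYP-D3(BJ)/def2-SVP in the gas phase, with geometries and harmonic frequencies of that level; in this class one molecule passes through the saddle point. At absolute zero the vibrations still hold energy, the zero-point energy; its change up to the saddle point corrects the electronic barrier. -2.0 kcal/mol: that is the correction of this step, whose barrier is 62.7 kcal/mol in electronic energy and 60.7 kcal/mol with zero-point energy. Counted over 110 of the class's steps, the correction has a median of -2.0 kcal/mol; the middle four fifths reach from -2.6 kcal/mol to -1.6 kcal/mol; the step told here lies inside that range. To estimate a further step of this class, take 2.0 kcal/mol off its electronic barrier and expect to be within 0.6 kcal/mol, as for at least four in five counted steps. 62.7 kcal/mol less 2.0 kcal/mol leaves 60.7 kcal/mol; computed: 60.7 kcal/mol; the gap, 0.0 kcal/mol, lies inside the margin.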